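`C[C:9](=O)[C@@:8]1(C)[CH:1]=[CH:4][C:3](c2ccccn2)=[CH:5]1`

Notes to self, acetyl shift on the substituted ring. C8 is the saturated ring carbon, and it carries a methyl group and the acetyl carbon C9. One ring neighbour of C8 is C5, a carbon with one hydrogen, double-bonded to C3. C3 bears the pyridyl group. The other ring neighbour of C8 is C1, double-bonded to C4, and C4 is joined to C3, so the ring closes through C3 and C5.

The reaction as drawn: `C[C:9](=O)[C@@:8]1(C)[CH:1]=[CH:4][C:3](c2ccccn2)=[CH:5]1>>C[C:9](=O)[C@H:5]1[C:8](C)=[CH:1][CH:4]=[C:3]1c1ccccn1`.

As drawn, from left to right, this step is a [1,5]-sigmatropic shift of an acyl group around a cyclopentadiene ring.

Reading the two sides against each other: C9-C5 forms and C9-C8 breaks, so the acetyl group moves to the neighbouring ring carbon and the methyl group stays on C8. C5 keeps its hydrogen. In the drawn product, C8-C1 rises to a double bond and C3-C4 rises to a double bond, while C5-C3 drops to a single bond and C4-C1 drops to a single bond.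

The forecaster reasoned that the carbonyl pi system could overlap with the ring pi orbitals in a bridged arrangement, and that this would spread the developing charge. The barrier should therefore come out clearly below that of a methyl walk. The forecaster pictured C9 sliding from C8 to C5, so C9-C5 and C9-C8 should change together with neither leading. The forecaster judged the bridged geometry close to symmetric, so the transition state should be central. It expected one smooth stage through a single transition state.

What follows is electronic energy at B3LYP-D3(BJ)/def2-SVP in the gas phase wherever nothing else is named, with each barrier counted from the minimum at the reactant end of the path. Bond orders are Wiberg bond orders in the IAO basis.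

Look at C9 and its two ring partners, C8 and C5: at 24% of the stretch of the path in which the bonds change the electronic energy at B3LYP-D3(BJ)/def2-SVP in the gas phase is 7.6 kcal/mol above the minimum at the reactant end of the path, with C9-C5 at 2.21 Å (bond order 0.10), C9-C8 at 1.61 Å (0.82).

Where does the transition state lie? The transition state lies at 56% of the stretch of the path in which the bonds change.

And how do C9-C5 and C9-C8 stand at that saddle point? At 56% of the stretch of the path in which the bonds change the electronic energy at B3LYP-D3(BJ)/def2-SVP in the gas phase is 17.7 kcal/mol above the minimum at the reactant end of the path, with C9-C5 at 1.93 Å (bond order 0.41), C9-C8 at 1.91 Å (0.43).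

The saddle point sits at a barrier in electronic energy above the minimum at the reactant end of the path at B3LYP-D3(BJ)/def2-SVP in the gas phase that comes to 17.7 kcal/mol. Beside it stands a barrier in electronic energy above the minimum at the reactant end of the path at ωB97M-V/def2-TZVP//B3LYP-D3(BJ)/def2-SVP in the gas phase that comes to 20.9 kcal/mol. On the height: the blind forecast of 22.0 kcal/mol for the barrier in electronic energy above the minimum at the reactant end of the path at B3LYP-D3(BJ)/def2-SVP in the gas phase lies 4.3 kcal/mol over the calculated value. The blind forecast that the transition state would be central holds: judged by how far the bond changes have come, the transition state is central.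

Do C9-C8 and C9-C5 change one after the other? C9-C8 reaches half of its change at 54% of the stretch of the path in which the bonds change, and C9-C5 reaches half of its change at 59% of that stretch. The blind forecast that the two bonds would change together along the path is left without a verdict here. As for the shape of the path, the forecast that the path would run in one stage holds: along the path the bonds change in one stage.

Then C9 once more, with its partners C5 and C8: at 99% of the stretch of the path in which the bonds change the electronic energy at B3LYP-D3(BJ)/def2-SVP in the gas phase is 0.6 kcal/mol above the minimum at the reactant end of the path, with C9-C5 at 1.57 Å (bond order 0.88), C9-C8 at 2.29 Å (0.07).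

The point at 99% of that stretch is not the path's end: its energy stands 6.5 kcal/mol above the minimum at the product end of the path. The step carries a reaction energy of -5.9 kcal/mol in electronic energy between the minima at the two ends of the path at B3LYP-D3(BJ)/def2-SVP in the gas phase.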